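In `CS[C:3](=[S:4])[O:2][c:6]1cccc(N(C)C(C)=O)c1>>CS[C:3]([S:4][c:6]1cccc(N(C)C(C)=O)c1)=[O:2]`, the groups on the reacting atoms can be read directly: C3 bears a methylsulfanyl group, is double-bonded to S4 and single-bonded to O2, and O2 is bonded to C6 of a benzene ring. The step drawn here, read from left to right, is a 1,3 shift of an aryl group from oxygen to sulfur in O-aryl thiono compounds. Each ring neighbour of C6 carries a hydrogen. The ring has one further substituent, meta to C6: an amide nitrogen bearing a methyl group and an acetyl group. The left-hand molecule is neutral, with S4 as a terminal atom, bonded to C3 alone, and with O2 as the bridging atom between C3 and the ring. The right-hand molecule is a neutral isomer of it. There S4 is the bridging atom, bonded to both C3 and C6, and O2 is the terminal atom, bonded to C3 alone. On that side C3 is a carbonyl carbon flanked by two sulfur atoms, S4 and the sulfur of the methylsulfanyl group; the one sulfur has the ring as its second partner, the other a methyl group. The new bond on the product side is C6-S4, between the ring carbon and the sulfur, and the bond that is gone is C6-O2. O2-C3 rises to a double bond, and C3-S4 drops to a single bond. On the left the chain of reacting atoms runs C6, O2, C3, S4; on the right it runs C6, S4, C3, O2. Electronic energies in the gas phase are used throughout; each reaction energy is taken between the reactant and the product, each at its lowest located minimum; the geometries come from B3LYP-D3(BJ)/def2-SVP and stay the same at both levels. This step's reaction energy reads -14.9 kcal/mol at B3LYP-D3(BJ)/def2-SVP and -16.7 kcal/mol at B3LYP-D3(BJ)/def2-TZVP; that is a shift of -1.8 kcal/mol. For this class (253 counted steps), the median shift is -2.4 kcal/mol, with eight of ten between -2.9 kcal/mol and -2.2 kcal/mol; this step, one of those counted, lies over that span. On a further step of the class, its reaction energy at B3LYP-D3(BJ)/def2-SVP less 2.4 kcal/mol stands for the one at B3LYP-D3(BJ)/def2-TZVP, usually to within 0.5 kcal/mol (how far that span reaches from its median); what the margin covers is the shift's spread among the counted steps, not the error of either level. On this step: -14.9 kcal/mol less 2.4 kcal/mol gives -17.3 kcal/mol; at B3LYP-D3(BJ)/def2-TZVP the calculation gives -16.7 kcal/mol; the difference, 0.6 kcal/mol, is outside the margin; taken over unchanged, the value at B3LYP-D3(BJ)/def2-SVP would lie 1.8 kcal/mol from the one at B3LYP-D3(BJ)/def2-TZVP.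

How often such an estimate holds was counted on some computed cases of the class; for further cases it may hold less often.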